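I begin with what the forecaster could see. It saw the structures, the bonds that change, the level, the medium and what was asked. It saw no number of the calculation. I start from the same drawing: `CC/[CH:8]=[N+:2](/C)[CH2-:3].Br[C:5]#[CH:9]>>CC[C@H:8]1[N:2](C)[CH2:3][C:5](Br)=[CH:9]1`

The step drawn here, read from left to right, is a 1,3-dipolar cycloaddition of an azomethine ylide to an alkyne.

Partner A is `[CH2-:3]/[N+:2](C)=[CH:8]\CC`, which bears N2, C3 and C8, and partner B is `[CH:9]#[C:5]Br`, which bears C5 and C9.

I read the left side. Partner A has a carbon-nitrogen double bond between C8 and N2, with a positive charge on N2. N2 carries a methyl group. C8 carries an ethyl group and one hydrogen. C3 is a methylene end with a negative charge, bonded to N2. Partner B has a triple bond between C5 and C9. Bromine stands on C5 and hydrogen on C9.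

Now the right side. C8-C9 forms. C3-C5 forms. A ring of five atoms closes through C8, N2, C3, C5 and C9. C8-N2 drops to a single bond. C9-C5 drops to a double bond. Bromine stays on C5, and the ethyl group stays on C8.

Next I follow the forecaster. The forecaster judged partner A to be nonstabilized, with only a methyl group on N2 and an ethyl group on C8. It thought such a partner would be high in energy and very nucleophilic. It expected a strongly exothermic step and a low barrier. It also thought an alkyne would be somewhat less reactive than an alkene. It judged bromine to be only a modest activator by induction. The forecaster concluded with one figure for the barrier above the complex of the two partners.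

Then the two forming bonds. It thought the unsubstituted C3 would carry the larger share of negative charge. The ethyl group on C8 was thought to hold that end back. It expected C3-C5 to be the shorter of the two forming bonds at the transition state. It guessed one length for each bond.

Last, the look of the transition state. It reasoned that a high-energy partner and a strongly exothermic step would give a structure resembling the reactants. It expected long forming bonds and a nearly linear alkyne. The forecaster concluded that the transition state would be early.

Now I turn to the calculation, and I take the barrier. Unless something else is named, an energy here is an electronic energy at ωB97M-V/def2-TZVP on geometries from B3LYP-D3(BJ)/def2-SVP in the gas phase and a barrier is counted from the complex of the two partners. With the saddle point and the minima on both sides kept as optimised at B3LYP-D3(BJ)/def2-SVP, the barrier in electronic energy above the complex of the two partners in the gas phase comes to 1.7 kcal/mol at B3LYP-D3(BJ)/def2-SVP, 2.5 kcal/mol at B3LYP/6-31G(d), 0.8 kcal/mol at B3LYP-D3(BJ)/6-31G(d), 1.1 kcal/mol at PBE0-D3(BJ)/def2-SVP and 2.9 kcal/mol at ωB97M-V/def2-TZVP. The blind forecast of 11.0 kcal/mol for the barrier in electronic energy above the complex of the two partners at ωB97M-V/def2-TZVP//B3LYP-D3(BJ)/def2-SVP in the gas phase was 8.1 kcal/mol too high.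

The other end of the path comes next. The step carries a -90.2 kcal/mol reaction energy in electronic energy between the minima at the two ends of the path at ωB97M-V/def2-TZVP//B3LYP-D3(BJ)/def2-SVP in the gas phase.

Where do the frontier orbitals stand? Partner A has the HOMO of partner A at -4.1 eV at B3LYP-D3(BJ)/def2-SVP, and partner B has the HOMO of partner B at -7.4 eV at B3LYP-D3(BJ)/def2-SVP. The gap from the HOMO of partner B to the LUMO of partner A at B3LYP-D3(BJ)/def2-SVP, 7.5 eV, is larger than the gap from the HOMO of partner A to the LUMO of partner B at B3LYP-D3(BJ)/def2-SVP, 4.1 eV.

What does distortion cost each partner? The electronic distortion energy of partner B at B3LYP-D3(BJ)/def2-SVP in the gas phase, 5.3 kcal/mol, is larger than that of partner A, 3.5 kcal/mol. The calculation then finds an electronic interaction energy of -11.3 kcal/mol between the two distorted partners at the transition state at B3LYP-D3(BJ)/def2-SVP in the gas phase.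

I take the forming bonds one at a time. The optimised structure has a C8-C9 distance of 2.71 Å at the transition state. The forecast of 2.45 Å for C8-C9 was 0.26 Å too short.

Now the other bond. The same structure has a C3-C5 distance of 2.61 Å. The forecast of 2.25 Å for C3-C5 was 0.36 Å too short.

For scale, the path ends with a C8-C9 distance of 1.51 Å at the product end of the path and a C3-C5 distance of 1.50 Å.

I move from distances to bond orders. By bond order is meant the Wiberg bond order in the IAO basis, by charge the IAO charge, at B3LYP-D3(BJ)/def2-SVP. The bond order of C8-C9 at the transition state, 0.13, and that of C3-C5, 0.15, are about the same. The bonds already present carry a bond order of 1.36 for C8-N2 at the transition state, a bond order of 2.69 for C9-C5 and a bond order of 1.35 for C3-N2.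

How far have the new bonds come? C8-C9 has covered 11% of the way to its product bond order, and C3-C5 has covered 14% of the way to its product bond order. The two forming bonds have made 13% of their change in bond order on average. At the transition state, C3-C5 and C8-C9 are about equally far along. The calculation also assigns a synchronicity of 0.91 at the transition state. The path runs in one stage.

Concerning where the saddle point lies along the path, the blind forecast that the transition state would be early holds: the saddle point is early.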